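Notes to self on the methyl shift in `CC(=O)C(O)CN(C)N`. On seeing the structures, the forecaster thought of a six-membered cyclic group transfer of the ene type, one in which an alkyl group would migrate where a hydrogen normally does. The forecaster reasoned that a methyl group could not bridge two centres as easily as a hydrogen. It reasoned that the migrating carbon would have to sit roughly trigonal between the nitrogen it leaves and the carbon it joins, with both partial bonds expected to be long and weak. The forecaster concluded that such a shift should be very costly, and it guessed its barrier on those grounds.

On the two breaking bonds the forecaster argued separately. The forecaster judged the proton transfer from nitrogen to oxygen to be facile, and it expected the nitrogen-hydrogen bond to be appreciably stretched at the saddle point. The hydrogen was nevertheless expected to sit closer to nitrogen than to oxygen. The forecaster thought the bond from the methyl carbon to nitrogen would have to be largely broken before the new carbon-carbon bond gained strength. It reasoned that breaking and forming would both be advanced, so the transition state was expected to be central.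

Now the structures as drawn, for my own bookkeeping: `C[C:8](C(O)C[N:9]([NH2:4])[CH3:7])=[O:5]>>[H]/[N:4]=[N:9]/CC(O)[C:8](C)([OH:5])[CH3:7]`. In the reactant the methyl carbon C7 is on N9, and H4 is on the neighbouring N4. In the product C7-C8 is a new bond and O5-H4 is a new bond. C7-N9 breaks and N4-H4 breaks. N9-N4 rises to a double bond, and C8-O5 drops to a single bond. The reacting atoms C7, C8, O5, H4, N4 and N9 make up a ring of six at the saddle point. The product `[H]/N=N/CC(O)C(C)(C)O` is one molecule, a diazene with a tertiary alcohol where the ketone was.

What does the geometry of the saddle point look like? The calculation gives C7-C8 at 2.18 Å and O5-H4 at 1.61 Å and C7-N9 at 2.40 Å and N4-H4 at 1.06 Å at the transition state.

For anything beyond distances I need the definitions: charges are IAO charges and bond orders are Wiberg bond orders in the IAO basis, at B3LYP-D3(BJ)/def2-SVP on the data set's geometries. On the methyl carbon's two partial bonds the calculation gives C7-N9 with a bond order of 0.35 at the transition state and C7-C8 with a bond order of 0.40. On how far these two have changed: C7-N9 has made 66% of its change in bond order, and C7-C8 has made 41% of its change in bond order. The hydrogen's two bonds come next: N4-H4 has made 19% of its change in bond order, and O5-H4 has made 16% of its change in bond order. Setting the two breaking bonds side by side: at the transition state, C7-N9 is further along than N4-H4. For the hydrogen itself, at the transition state, N4-H4 and O5-H4 are about equally far along. Over the whole set, the four forming and breaking bonds have made 35% of their change in bond order on average at the transition state, and the calculation gives a synchronicity of 0.66 at the transition state. The charges on the migrating carbon and its target come out as -0.53 e on C7 at the transition state and 0.31 e on C8.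

Then the energies, with the convention noted down once: barriers are counted from the reactant as the data set optimised it on its own; unless something else is named they are given in electronic energy, in the gas phase, at B3LYP-D3/TZVP. Bond orders and charges are ours, at B3LYP-D3(BJ)/def2-SVP on the geometries of the RGD1 data set; the energies are that set's own, at B3LYP-D3/TZVP; the set assigned the saddle point to this reaction with a trained classifier, and it reports no path followed from it at a DFT level. The calculation gives a 72.5 kcal/mol barrier in electronic energy at B3LYP-D3/TZVP in the gas phase (above the reactant as the data set optimised it on its own). Between the two sides it gives a 4.2 kcal/mol reaction energy in electronic energy at B3LYP-D3/TZVP in the gas phase (between the molecules of the two sides, each as the data set optimised it on its own). For the way back it gives a reverse barrier in electronic energy at B3LYP-D3/TZVP in the gas phase (above the product as the data set optimised it on its own) that comes to 68.3 kcal/mol.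

The verdicts, item by item. On the bond from the methyl carbon to nitrogen: the blind forecast of 2.10 Å for C7-N9 at the transition state was 0.30 Å too short. On the bond from nitrogen to hydrogen: the forecast of 1.28 Å for N4-H4 was 0.22 Å too long. On the position of the saddle point: the blind forecast that the transition state would be central does not hold: this is an early transition state. On the barrier: the blind forecast of 52.0 kcal/mol for the barrier in electronic energy at B3LYP-D3/TZVP in the gas phase (above the reactant as the data set optimised it on its own) was 20.5 kcal/mol too low.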